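How high is the climb for the single step in front of you? Here is the reaction as drawn, with the reacting atoms labelled: `c1(c(c(Cc2cc(c(c(Br)c2Br)O)O)c([c:7]c1OC[CH:4]=[CH2:6])CN1[C@H](CCC1=O)C(=O)OC)Br)O>>[c:7]12c(c(Cc3cc(c(c(Br)c3Br)O)O)c(Br)c(c2OC[C@H:4]1[CH2:6])O)CN1[C@H](CCC1=O)C(OC)=O`. In kind, the step is an attack of an aryl radical on an allyl group that closes a five-membered ring.

Now read the drawing. What carries the unpaired electron on the left? C7, a ring carbon with no hydrogen on it. One neighbour of C7 bears the oxygen of the allyl group, and the other bears the methylene that links the ring to the nitrogen. On that oxygen sits a methylene, then C4, then C6 at the terminus of the double bond. Which bonds change? C4-C7 forms, and C6-C4 falls to a single bond. Nothing breaks as drawn. On the right, the unpaired electron sits on C6, a methylene attached to the new ring.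

What do you want to know next? How far apart are C4 and C7 at the saddle, and how much has the double bond stretched there? Take the double bond in the reactant as your reference: the computation finds C6-C4 of length 1.32 Å at the reactant end. The saddle point shows C4-C7 measuring 2.39 Å at the transition state and C6-C4 at 1.34 Å in the transition structure. Compare the ring-closed side, which has a C4-C7 distance of 1.52 Å at the path's product end and C6-C4 at 1.49 Å at the path's end.

Now the energies. For these, counting starts at the reactant-side minimum, with gas-phase electronic energy. The geometries and energies are those of a neural network potential, OrbMol v2. How high is the climb, then? The calculation yields a barrier that comes to 1.1 kcal/mol. And where does the step end? For the whole step you have a reaction energy that comes to -36.3 kcal/mol between the path's two minima. The path was traced from a single initial conformer. The potential aims to copy ωB97M-V with def2-TZVPD.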